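`CC(=O)[C:5]1=[CH:3][C@@H:4]2[C:6](=O)[O:7][C@@:11]1(c1ccccc1)[CH:10]=[CH:2]2`

Notes to self, bridged lactone. C11 is a quaternary bridgehead: it carries the phenyl ring, the lactone oxygen O7, and the ring carbons C5 and C10. Next door, C5 carries the acetyl group and is drawn double to C3. The other bridgehead, C4, has one hydrogen, the carbonyl carbon C6, and the ring carbons C3 and C2. C2 is drawn double to C10. So the lactone bridge C6-O7 spans C4 and C11.

The step as drawn: `CC(=O)[C:5]1=[CH:3][C@@H:4]2[C:6](=O)[O:7][C@@:11]1(c1ccccc1)[CH:10]=[CH:2]2>>O=[C:6]=[O:7].CC(=O)[c:5]1[c:11](-c2ccccc2)[cH:10][cH:2][cH:4][cH:3]1`.

The step drawn here, read from left to right, is a retro-Diels-Alder loss of carbon dioxide from the bicyclic adduct of a 2-pyrone and an alkyne.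

C4-C6 breaks and C11-O7 breaks, so C6 and O7 leave with the carbonyl oxygen as carbon dioxide. What stays is a benzene ring with the acetyl group on C5 and the phenyl ring on C11, on neighbouring carbons.

What should the climb cost? The forecaster reasoned that the phenyl ring and the acetyl group should both help the saddle point. It assumed that the bicyclic framework would hold the reactant up in energy. The forecaster judged that a loss of carbon dioxide from such a lactone should be reachable with moderate heating. The forecaster reasoned that gaining the benzene ring and the very stable carbon dioxide should make the step exothermic on the electronic surface alone. The forecaster argued that two sigma bonds would be traded for stronger bonding in the new ring and in the carbon dioxide.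

Now the energies. Energies are given in electronic energy at ωB97M-V/def2-TZVP//B3LYP-D3(BJ)/def2-SVP in the gas phase, unless something else is named, and a barrier is counted from the reactant at its lowest located minimum.

The calculation arrives at a barrier in electronic energy above the reactant at its lowest located minimum at ωB97M-V/def2-TZVP//B3LYP-D3(BJ)/def2-SVP in the gas phase that comes to 16.4 kcal/mol.

The blind forecast of 26.0 kcal/mol for the barrier in electronic energy above the reactant at its lowest located minimum at ωB97M-V/def2-TZVP//B3LYP-D3(BJ)/def2-SVP in the gas phase lies 9.6 kcal/mol over the calculated value.

Next, the same structures at other levels. Keeping the structures of the saddle point and of the minima on both sides as B3LYP-D3(BJ)/def2-SVP gave them, the barrier in electronic energy above the reactant at its lowest located minimum in the gas phase is 10.9 kcal/mol at B3LYP-D3(BJ)/def2-SVP, 15.6 kcal/mol at ωB97X-D/6-311+G(d,p), 17.3 kcal/mol at ωB97X-D/def2-SVP and 16.4 kcal/mol at ωB97M-V/def2-TZVP.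

Set against the level that made the geometries, going from B3LYP-D3(BJ)/def2-SVP to ωB97X-D/def2-SVP//B3LYP-D3(BJ)/def2-SVP, in electronic energy in the gas phase, raises the barrier, counted from the reactant at its lowest located minimum, by 6.4 kcal/mol. The same reference, with the other basis set: going from B3LYP-D3(BJ)/def2-SVP to ωB97X-D/6-311+G(d,p)//B3LYP-D3(BJ)/def2-SVP, in electronic energy in the gas phase, raises the barrier, counted from the reactant at its lowest located minimum, by 4.7 kcal/mol.

Continuum solvent comes last. Going from the gas phase to a conductor-like polarizable continuum model of toluene at B3LYP-D3(BJ)/def2-SVP, in electronic energy, lowers the barrier, counted from the reactant at its lowest located minimum, by 1.5 kcal/mol. Acetonitrile appears with two models. Going from the gas phase to a conductor-like polarizable continuum model of acetonitrile at B3LYP-D3(BJ)/def2-SVP, in electronic energy, lowers the barrier, counted from the reactant at its lowest located minimum, by 2.9 kcal/mol. Going from the gas phase to the SMD (solvation model based on density) continuum model of acetonitrile at B3LYP-D3(BJ)/def2-SVP, in electronic energy, lowers the barrier, counted from the reactant at its lowest located minimum, by 2.6 kcal/mol.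

Where does the step lead? The path ends with a reaction energy of -47.4 kcal/mol in electronic energy between the minima at the two ends of the path at ωB97M-V/def2-TZVP//B3LYP-D3(BJ)/def2-SVP in the gas phase. The calculation also has a reaction energy of -53.3 kcal/mol in electronic energy between the minima at the two ends of the path at B3LYP-D3(BJ)/def2-SVP in the gas phase. Then comes a reaction energy of -44.4 kcal/mol in electronic energy between the separate, relaxed molecules of the two sides at ωB97M-V/def2-TZVP//B3LYP-D3(BJ)/def2-SVP in the gas phase. The blind forecast of -42.0 kcal/mol for the reaction energy in electronic energy between the separate, relaxed molecules of the two sides at ωB97M-V/def2-TZVP//B3LYP-D3(BJ)/def2-SVP in the gas phase lies 2.4 kcal/mol over the calculated value.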